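`CN(C)C(=O)[C@H:1]1[CH2:3][O:9][C:4]1=O>>CN(C)C(=O)[CH:1]=[CH2:3].O=[C:4]=[O:9]`

`O=[C:4]1[O:9][CH2:3][C@H:1]1OC(F)(F)F>>O=[C:4]=[O:9].FC(F)(F)O[CH:1]=[CH2:3]`

Each of the two reactions drawn here, read from left to right, is a loss of carbon dioxide from a beta-lactone ([2+2] cycloreversion to an alkene).

Same in the dimethylcarbamoyl member and the trifluoromethoxy member: a beta-lactone, a four-membered ring holding one ring oxygen and one ring carbonyl. Labels around the ring: C1 carries a hydrogen and the varied group, C3 is the methylene carbon, O9 is the ring oxygen, and C4 is the carbonyl carbon, bonded back to C1 and holding its exocyclic oxygen. Two bonds break in both reactions, C1-C4 and C3-O9, and no new connection appears between atoms that were apart. The ring splits into two fragments: C1-C3 rises to a double bond, and O9-C4 rises to a double bond. The one change sits on C1. The dimethylcarbamoyl member has a dimethylcarbamoyl group there, joined through its carbonyl carbon; the trifluoromethoxy member has a trifluoromethoxy group there, joined through its oxygen. The varied group therefore stands directly on a reacting atom, one that gives up its bond to C4 and ends as an alkene carbon. Products in each case: carbon dioxide from C4, O9 and the exocyclic oxygen, plus a terminal alkene made of C1 and C3, with the varied group on C1.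

Both kinds of energy are asked on one set of geometries, optimised at B3LYP-D3(BJ)/def2-SVP, with the harmonic frequencies from there; the two barriers have one kind of zero: the reactant at its lowest located minimum; at 1.0 kcal/mol or less a gap counts as too close to call; the level B3LYP-D3(BJ)/def2-SVP and the gas phase hold for every barrier here; for the free energies every molecule counts as an ideal gas at 1 atm and 298.15 K.

The dimethylcarbamoyl member's barrier stands at 37.5 kcal/mol and the trifluoromethoxy member's at 43.1 kcal/mol in electronic energy; the gap is 5.6 kcal/mol, and the lower barrier is the dimethylcarbamoyl member's.

The dimethylcarbamoyl member comes to a barrier of 34.2 kcal/mol in free energy, the trifluoromethoxy member to one of 40.1 kcal/mol: the two lie 5.9 kcal/mol apart, and the dimethylcarbamoyl member has the lower barrier.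

From electronic energy to free energy the dimethylcarbamoyl member's barrier moves by -3.3 kcal/mol and the trifluoromethoxy member's by -3.0 kcal/mol: the gap (the trifluoromethoxy member's barrier less the dimethylcarbamoyl member's) goes from +5.6 kcal/mol to +5.9 kcal/mol and so moves by 0.3 kcal/mol.

With 196 pairs of 106 reactions of this class counted, the median size of a barrier's move is 3.1 kcal/mol, that of a gap's move 0.3 kcal/mol; 0.7 kcal/mol or less holds for eight of ten gaps; among the 151 pairs with a called gap in electronic energy the order is the same in free energy for 142, the other way round for none and too close to call for 9; this pair is among those counted.

Should a further pair of this class come up, the gap in electronic energy stands for the gap in free energy, give or take 0.7 kcal/mol in eight cases of ten; a single barrier is another matter: its median move, 3.1 kcal/mol, is at least twice the gap's, 0.3 kcal/mol; none of these numbers says how accurate the harmonic treatment is.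

With 0.3 kcal/mol, the move of this pair's gap lies within the 0.7 kcal/mol that eight of ten keep; the pair's order holds: the dimethylcarbamoyl member has the lower barrier in electronic energy and in free energy.

How often such an estimate holds was counted on some computed cases of the class; for further cases it may hold less often.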